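What barrier does the step `C[C:2]#[N+:9][S-:7].C1C[C:1](=[O:5])C1>>C[C:2]1=[N:9][S:7][C:1]2(CCC2)[O:5]1` have in two kinds of calculation on one set of geometries, and what does that say for a next step of its class? On the left, C2 carries a methyl group and is joined by a triple bond to N9, which bears a formal positive charge; N9 is also joined to S7, which bears a formal negative charge and has no other neighbour. In the partner, the cyclobutanone `[O:5]=[C:1]1CCC1`, C1 is the carbonyl carbon, flanked by two methylene groups of the four-membered ring, and O5 is the carbonyl oxygen, doubly bonded to C1 and with no other neighbour.

The step drawn here, read from left to right, is a 1,3-dipolar cycloaddition of a nitrile sulfide to a carbonyl group.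

The chain of `C[C:2]#[N+:9][S-:7]` runs C2, N9, S7, and its two ends, C2 and S7, are the atoms that take up new bonds. The carbonyl group of the ketone offers its two atoms, O5 and C1. The pairing as drawn is carbon end to oxygen and sulfur end to carbon: C2-O5 forms and S7-C1 forms. C2-N9, a triple bond as drawn, drops to a double bond, and O5-C1 drops to a single bond. No bond of either molecule breaks as drawn, and every atom of both stays in the product.

The product `C[C:2]1=[N:9][S:7][C:1]2(CCC2)[O:5]1` has a new five-membered ring of C2, N9, S7, C1 and O5, and its drawn structure carries neither formal charge. C2 now bears the methyl group, O5 and a double bond to N9; C1 bears S7, O5 and the two methylene groups, and it stands in both the new ring and the four-membered ring.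

Barriers from the separated molecules, in electronic energy, in the gas phase, on geometries optimised at B3LYP-D3(BJ)/def2-SVP. The barrier of this step: 4.5 kcal/mol at B3LYP-D3(BJ)/def2-SVP; 7.4 kcal/mol at B3LYP-D3(BJ)/def2-TZVP; the move, +2.9 kcal/mol. The 42 steps of its class computed alike show +3.3 kcal/mol in the median for that change, eight of ten between +2.3 kcal/mol and +4.1 kcal/mol: this step lies inside that span. A next step of this class computed alike: its barrier at B3LYP-D3(BJ)/def2-SVP plus the class's median, give or take 1.0 kcal/mol, is what to expect at B3LYP-D3(BJ)/def2-TZVP: it held in eight of ten or more of these steps. For this step too the sum came within the allowance: 7.8 kcal/mol, 0.4 kcal/mol from its barrier at B3LYP-D3(BJ)/def2-TZVP; taken as it is, the barrier at B3LYP-D3(BJ)/def2-SVP misses that at B3LYP-D3(BJ)/def2-TZVP by 2.9 kcal/mol; this step is one of the 42 steps counted.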